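`COc1ccccc1[C:8]1=[C:3](Cl)[CH2:5][O:1][C:7](=O)[CH2:4]1>>COc1ccccc1[C:8]([C:3](Cl)=[CH2:5])=[CH2:4].O=[C:7]=[O:1]`

`CO[C:8]1=[C:3](Cl)[CH2:5][O:1][C:7](=O)[CH2:4]1>>CO[C:8]([C:3](Cl)=[CH2:5])=[CH2:4].O=[C:7]=[O:1]`

The pair shown is made of two reactions of a single class: from left to right as drawn, a retro-hetero-Diels-Alder loss of carbon dioxide from a 3,6-dihydro-2-pyranone to a diene each time.

One swap between the two structures: C8 carries a 2-methoxyphenyl group in the 2-methoxyphenyl member and a methoxy group in the methoxy member. Left-hand side of each reaction: one molecule, a six-membered ring running O1, C7, C4, C8, C3, C5 and back to O1, with a double bond between C8 and C3 and a carbonyl oxygen on C7. Right-hand side of each: two molecules, an open-chain diene with methylene ends C4 and C5, and carbon dioxide, built from C7, O1 and that carbonyl oxygen. Same bond changes in both members. C4-C7 breaks and C5-O1 breaks, and the ring is gone. C4-C8 rises to a double bond, C3-C5 rises to a double bond, and O1-C7 rises to a double bond. C8-C3 drops to a single bond. Now the position of the swapped group: it stands directly on C8 on both sides, and C8 is one of the atoms whose bonds change. On the left C8 is a ring atom; on the right it is an inner carbon of the diene, between C3 and C4. The methoxy member has its oxygen bonded to C8. The 2-methoxyphenyl member has a benzene ring carbon bonded to C8, with the methoxy on the adjacent ring carbon.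

Right-hand side less left-hand side, taken between the separate, relaxed molecules of the two sides: that is either member's reaction energy; what is compared throughout is the electronic reaction energy in the gas phase; a difference of 1.0 kcal/mol or less is too close to call; above that, the lower reaction energy is the more negative or less positive one; at neither level is a structure relaxed again: reactants and products stand as optimised at B3LYP-D3(BJ)/def2-SVP.

The reaction energies at M06-2X/def2-TZVP are 2.8 kcal/mol (the 2-methoxyphenyl member) and -3.2 kcal/mol (the methoxy member): the methoxy member is lower in reaction energy by 6.0 kcal/mol.

Taken at ωB97M-V/def2-TZVP, the reaction energy is 3.0 kcal/mol in the 2-methoxyphenyl member's case and -3.0 kcal/mol in the methoxy member's; the two differ by 6.0 kcal/mol, with the methoxy member the lower.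

The difference, the methoxy member's reaction energy less the 2-methoxyphenyl member's, is what a formal exchange would cost or give: the methoxy member's reaction forwards together with the 2-methoxyphenyl member's backwards.

The shifts from M06-2X/def2-TZVP to ωB97M-V/def2-TZVP are +0.2 kcal/mol (the 2-methoxyphenyl member) and +0.2 kcal/mol (the methoxy member): the difference stays at -6.0 kcal/mol, the same to the tenth.

The count for this class covers 387 pairs built from 306 reactions: by size, reaction energies shift by 0.3 kcal/mol in the median and differences change by 0.3 kcal/mol; eight in ten differences change by no more than 0.6 kcal/mol; ranking is possible at M06-2X/def2-TZVP for 272 pairs: at ωB97M-V/def2-TZVP the ranking comes out the same in 255, opposite in none, too close to call in 17; this pair is part of that count.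

If a further pair from the class is to be judged, take the difference as it stands at M06-2X/def2-TZVP and use that value at ωB97M-V/def2-TZVP: eight pairs out of ten stay within 0.6 kcal/mol; in 255 of the 272 ranked pairs the lower member stays the same; for a single reaction energy the median shift, 0.3 kcal/mol, is not above the 0.3 kcal/mol by which a difference changes; the accuracy of either level is not what these counts test.

In this pair the difference is the same to the tenth at both settings, within the rule's 0.6 kcal/mol; at M06-2X/def2-TZVP as at ωB97M-V/def2-TZVP, the lower reaction energy belongs to the methoxy member.

How often such an estimate holds was counted on some computed cases of the class; for further cases it may hold less often.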